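In `COC[C:7](C(C)C)=[O+:6][BH3-:8]>>COC[C@@H:7](C(C)C)[O:6][BH2:8]` one bond has to be made, H8-C7, and one has to be broken, B8-H8. The step drawn here, read from left to right, is a hydride shift from boron to carbon in the Lewis adduct of a borane and a carbonyl compound. The reactant is that adduct, built from a borane and a ketone. Its boron atom B8 carries three hydrogens, H8 among them, and is joined by a single bond to the carbonyl oxygen O6. As drawn, B8 bears a formal negative charge and O6 a formal positive charge, and the molecule as a whole is neutral. O6 is double-bonded to C7, the carbonyl carbon, which has three neighbours and no hydrogen. Beyond O6, C7 bears two carbon substituents: an isopropyl group, attached through its methine carbon, and a methoxymethyl group, attached through its methylene carbon. The ether oxygen of that second group carries a methyl group. None of the atoms in these two substituents has a label. Four named atoms react: H8, B8, O6 and C7. B8, O6 and C7 form an open chain, with H8 attached at the boron end in the reactant. Besides H8-C7 and B8-H8, the drawn structures differ at C7-O6, which drops to a single bond. B8-O6 is drawn as a single bond on both sides. In the product, C7 is a stereocentre bearing the former H8, O6, the isopropyl group and the methoxymethyl group. O6, now without formal charge, links C7 and B8 through single bonds, and B8, also without formal charge, bears two hydrogens. Both barriers count from the reactant at its lowest located minimum, at B3LYP-D3(BJ)/def2-SVP in the gas phase, with geometries and harmonic frequencies of that level; in this class one molecule passes through the saddle point. Vibrations keep half a quantum each even at absolute zero: the zero-point energy; its change on the way to the saddle point goes into the barrier. In electronic energy 17.2 kcal/mol, with zero-point energy 16.4 kcal/mol: this reaction's correction comes to -0.8 kcal/mol. 177 reactions of the class are counted: their median correction is -0.9 kcal/mol, and four of five run from -1.2 kcal/mol to -0.7 kcal/mol. A margin of 0.3 kcal/mol around the electronic barrier less 0.9 kcal/mol took in at least four in five of these reactions: keep it for a further reaction. For this reaction the median correction gives 16.3 kcal/mol, the computed barrier 16.4 kcal/mol: a gap of 0.1 kcal/mol, inside the margin.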